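Student: What happens between these two molecules in this step, and how firm is its barrier?

Tutor: In the reaction as drawn, `CC(C)/[CH:1]=[NH+:6]/[CH-:3]C.O[CH3:5]>>CC(C)[CH2:1][NH:6][CH:3](C)[CH2:5]O`, C1 carries an isopropyl group and one hydrogen, C3 carries a methyl group and one hydrogen, and N6, bearing its own hydrogen, stands between them. A class here gathers steps in which the same bonds change; in this step a carbon-carbon bond forms, a carbon-hydrogen bond forms, a carbon-hydrogen bond breaks and a carbon-nitrogen double bond becomes a single bond; its fellow members are steps that start from two molecules, from a public data set, recomputed here. Membership goes by the changing bonds and by which of them share an atom, not by what else the molecules bear; the largest member has 10 non-hydrogen atoms.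

One molecule, `C[CH-:3]/[NH+:6]=[CH:1]/C(C)C`, has C1 joined to N6 by a double bond and N6 joined to C3 by a single bond, with a formal positive charge on N6 and a formal negative charge on C3. The other is methanol, `[CH3:5]O`, whose C5 bears the hydroxyl group, H5 and two other hydrogens. In this step C3-C5 forms, linking the methanol carbon to the negatively charged carbon. C5-H5 breaks, and C1-H5 forms. C1-N6 drops to a single bond. At the saddle point the reacting atoms C1, H5, C5, C3 and N6 form a ring of five atoms. The product, `CC(C)[CH2:1][NH:6][CH:3](C)[CH2:5]O`, is an uncharged amine: C1 is now a methylene carbon between the isopropyl group and N6, and C3 bears a hydroxymethyl group beside its methyl group.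

Counted from the separated molecules: electronic energies, gas phase, geometries from B3LYP-D3(BJ)/def2-SVP throughout. Between M06-2X/def2-TZVP and ωB97M-V/def2-TZVP this step's barrier moves by -1.1 kcal/mol: from 31.0 kcal/mol to 29.9 kcal/mol. In its class, 78 steps computed alike, the same change comes to -1.2 kcal/mol in the median and to between -1.8 kcal/mol and -0.5 kcal/mol in eight of ten: this step lies inside that span. For a next step computed alike expect the barrier at ωB97M-V/def2-TZVP within 0.7 kcal/mol of its barrier at M06-2X/def2-TZVP plus the class's median: in the class itself that held for eight of ten or more of the steps. With nothing added this step's barriers at M06-2X/def2-TZVP and at ωB97M-V/def2-TZVP lie 1.1 kcal/mol apart; the class's median added gives a sum of 29.8 kcal/mol, 0.1 kcal/mol away: within the allowance. This step belongs to the 78 steps counted.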